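On the left, `O=c1o[cH:9][cH:8][cH:1][cH:5]1` is a six-membered ring of five carbons and one oxygen: C5 stands next to the carbonyl carbon, C9 next to the ring oxygen, and each of C5, C1, C8 and C9 bears one hydrogen. Beside it, `C[C:6]([N+](=O)[O-])=[CH2:2]` is an alkene in which C6 carries a methyl group and a nitro group and C2 is a methylene end. On the right stands `C[C@@:6]1([N+](=O)[O-])[C@H:5]2C(=O)O[C@H:9]([CH:8]=[CH:1]2)[CH2:2]1`. The step drawn here, read from left to right, is a Diels-Alder reaction of a 2-pyrone with an alkene.

Two bonds form, C5-C6 and C9-C2, and each joins a ring carbon of the pyrone to a carbon of the alkene. No bond breaks outright. The new six-membered carbon ring runs through C5, C6, C2, C9, C8 and C1, and the carbonyl carbon and the ring oxygen span C5 and C9 as a bridge of two atoms. C6-C2, C5-C1 and C8-C9 each drop to a single bond, and C1-C8 rises to a double bond. In the product, C6 holds the methyl group, the nitro group, C5 and C2. C5 holds one hydrogen, the carbonyl carbon, C1 and C6. C9 holds one hydrogen, the ring oxygen, C8 and C2. C2 is a ring methylene between C6 and C9. The drawing fixes three stereocentres, at C5, C6 and C9.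

Reaction energies are differences between the separate, relaxed molecules of the two sides; the geometries come from B3LYP-D3(BJ)/def2-SVP and stay the same at both levels; electronic energies in the gas phase are used throughout. For this step the calculation gives a reaction energy of -26.6 kcal/mol at B3LYP-D3(BJ)/def2-SVP and of -19.5 kcal/mol at B3LYP-D3(BJ)/def2-TZVP: the reaction energy shifts by +7.1 kcal/mol. In this class, with 317 steps counted, the median shift is +7.0 kcal/mol, with eight of ten between +6.2 kcal/mol and +8.4 kcal/mol; this step is among those counted and lies inside that span. For a further step of this class, the reaction energy at B3LYP-D3(BJ)/def2-TZVP is estimated as the one at B3LYP-D3(BJ)/def2-SVP plus 7.0 kcal/mol, usually to within 1.4 kcal/mol (how far that span reaches from its median); the margin is on the shift between the two levels alone, not on how accurate either level is. This step by the rule: -26.6 kcal/mol plus 7.0 kcal/mol comes to -19.6 kcal/mol; at B3LYP-D3(BJ)/def2-TZVP the calculation gives -19.5 kcal/mol, 0.1 kcal/mol away, inside the margin.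

How often such an estimate holds was counted on some computed cases of the class; for further cases it may hold less often.

This step's reaction energy is better taken from ωB97M-V/def2-TZVP, which on the same geometries gives -31.9 kcal/mol.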